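`COC(=O)c1ccc([CH2:2][C:3][O:9]C)cc1`

H2-C3 has to be made and H2-C2 has to be broken in `COC(=O)c1ccc([CH2:2][C:3][O:9]C)cc1>>COC(=O)c1ccc(/[CH:2]=[CH:3]/[O:9]C)cc1`.

The step drawn here, read from left to right, is a 1,2-shift of hydrogen in a singlet carbene.

What is the reactant? It is a methyl benzoate with a two-carbon side chain on the ring carbon para to the ester group. The six-membered ring carries these two groups and four hydrogens. The side chain begins at C2, a methylene carbon bonded to the ring, to H2, to a second hydrogen and to C3.

Which atom is the carbene carbon? It is C3. As drawn, it has two bonds, one to C2 and one to O9, and it bears no hydrogen. O9 is the oxygen of a methoxy group, so that group stands directly on the carbene carbon.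

Where does H2 start and where does it end? It starts on C2, the direct neighbour of C3, and it ends on C3. H2-C2 breaks and H2-C3 forms. The second hydrogen stays on C2.

What about the bond to oxygen? O9-C3 is drawn as a single bond on both sides of the reaction. The ester group and the ring keep the bonds they have as drawn.

What is new in the product? C2-C3 rises to a double bond. C2 now bears the ring and one hydrogen, and C3 bears the former H2 and O9. As drawn, the ring and the methoxy group stand on opposite sides of this double bond.

The geometries come from B3LYP-D3(BJ)/def2-SVP; the barriers, electronic energies in the gas phase, count from the reactant at its lowest located minimum. This step's barrier is 18.4 kcal/mol at B3LYP-D3(BJ)/def2-SVP and 19.8 kcal/mol at B3LYP-D3(BJ)/def2-TZVP: it moves by +1.4 kcal/mol. In its class, 117 steps computed alike, the same change comes to +1.0 kcal/mol in the median and to between +0.3 kcal/mol and +1.8 kcal/mol in eight of ten: this step lies inside that span. A next step of this class computed alike: its barrier at B3LYP-D3(BJ)/def2-SVP plus the class's median, give or take 0.8 kcal/mol, is what to expect at B3LYP-D3(BJ)/def2-TZVP: it held in eight of ten or more of these steps. For this step the sum is 19.4 kcal/mol and the barrier at B3LYP-D3(BJ)/def2-TZVP 19.8 kcal/mol: 0.4 kcal/mol apart, within the allowance; taken as it is, the barrier at B3LYP-D3(BJ)/def2-SVP misses that at B3LYP-D3(BJ)/def2-TZVP by 1.4 kcal/mol; this step is itself among the 117 steps counted.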